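`C[C:8](=[O:4])[C@H:3](c1ccoc1)[SiH:1](C)C>>C/[C:8]([O:4][SiH:1](C)C)=[CH:3]/c1ccoc1`

`CCC[C@H:3]([C:8](C)=[O:4])[SiH:1](C)C>>CCC/[CH:3]=[C:8](/C)[O:4][SiH:1](C)C`

One class holds both reactions shown: taken from left to right as drawn, either one is a 1,3-shift of a silyl group from carbon to oxygen.

Both reactions have a methyl ketone on the left-hand side: C8 is double-bonded to O4, carries a methyl group and is joined to C3, and C3 bears one hydrogen and a dimethylsilyl group through Si1. The 3-furyl member has a furan ring on C3, joined through a ring carbon that is not bonded to the ring oxygen. The propyl member has a straight propyl chain on C3. The right-hand side of each is a silyl enol ether, with the dimethylsilyl group on O4 and a double bond between C3 and C8. The same bonds change in both members. Si1-O4 is the new bond, present only on the right-hand side. Si1-C3 is lost. C3-C8 rises to a double bond, and C8-O4 drops to a single bond. The one group that differs between the members is this substituent on C3. It sits directly on an atom whose bonds change, on the left-hand side and on the right-hand side alike. There it is next to C8 on both sides, and next to Si1 on the left-hand side.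

Lower means further towards the negative; at 1.0 kcal/mol or less apart, two reaction energies are too close to call; for both members the reaction energy is taken between the reactant and the product, each at its lowest located minimum, right-hand side less left-hand side; neither the kind of energy nor the level changes: each number is an electronic reaction energy at B3LYP-D3(BJ)/def2-SVP; the structures of reactants and products were optimised once, in the gas phase, and both media use them.

The reaction energies in the gas phase are -11.3 kcal/mol (the 3-furyl member) and -8.8 kcal/mol (the propyl member), so that the 3-furyl member lies 2.5 kcal/mol lower.

Taken in a conductor-like polarizable continuum model of acetonitrile, the reaction energy is -9.8 kcal/mol in the 3-furyl member's case and -6.6 kcal/mol in the propyl member's: the 3-furyl member is lower in reaction energy by 3.2 kcal/mol.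

Run the propyl member's reaction forwards and the 3-furyl member's backwards, on paper: the energy of that exchange is the propyl member's reaction energy less the 3-furyl member's.

The 3-furyl member's reaction energy shifts by +1.5 kcal/mol between the gas phase and the conductor-like model of acetonitrile; the propyl member's shifts by +2.2 kcal/mol; the difference reads +2.5 kcal/mol in the gas phase and +3.2 kcal/mol in the conductor-like model of acetonitrile and so changes by 0.7 kcal/mol.

For 196 pairs from 185 reactions of the class, 0.4 kcal/mol is the median size of a difference's change, 1.9 kcal/mol that of a reaction energy's shift; in eight pairs out of ten the change is 0.7 kcal/mol or less; a lower member is named in the gas phase in 145 pairs; in the conductor-like model of acetonitrile that member stays lower in 135, gives way in none, and the call is too close in 10; that count includes this pair.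

For a pair of the class that was not counted, the difference in the gas phase is kept as the estimate in the conductor-like model of acetonitrile, with 0.7 kcal/mol either way covering eight cases out of ten; of the 145 ranked pairs the ranking survives in 135; for a single reaction energy the median shift is 1.9 kcal/mol, two times the difference's 0.4 kcal/mol or more; what is measured is the change of medium, not the error of the continuum model.

Carried over unchanged, this pair's difference would be off by 0.7 kcal/mol, within the 0.7 kcal/mol allowed; the ranking is the same both times: the 3-furyl member lies lower in the gas phase and in the conductor-like model of acetonitrile.

How often such an estimate holds was counted on some computed cases of the class; for further cases it may hold less often.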